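`FC(F)(F)[C:1]([CH:7]=[C:8]=[O:3])=[O:5].C1CC([CH:6]=[O:2])C1>>FC(F)(F)[C:1]1=[CH:7][C:8](=[O:3])[O:2][C@H:6](C2CCC2)[O:5]1`

`C[C:1](=[O:5])[CH:7]=[C:8]=[O:3].C1CC([CH:6]=[O:2])C1>>C[C:1]1=[CH:7][C:8](=[O:3])[O:2][C@H:6](C2CCC2)[O:5]1`

The two reactions shown share their class: either one, taken from left to right as drawn, is a [4+2] cycloaddition of an alpha-oxoketene with a carbonyl compound to a 1,3-dioxin-4-one.

The trifluoromethyl member and the methyl member share one partner on the left-hand side: an aldehyde whose carbonyl carbon C6, double-bonded to O2, carries a cyclobutyl ring. The other partner on the left-hand side is in each case an open-chain alpha-oxoketene: C1 bears O5 as a carbonyl oxygen and is joined to C7, a carbon with one hydrogen; C7 is double-bonded to C8, and C8 is double-bonded to O3. The right-hand side of each reaction is one molecule, built on a six-membered ring with two oxygen atoms in it. In the drawing that ring runs from C1 through C7, C8, O2, C6 and O5 back to C1. Two bonds form, in both members alike: O5-C6 and C8-O2. No link between two atoms is lost; O5-C1, C6-O2 and C7-C8 each drops to a single bond, and C1-C7 rises to a double bond. The one group that is changed stands on C1: a trifluoromethyl group in the trifluoromethyl member, a methyl group in the methyl member. On the left-hand side C1 is a carbonyl carbon, and on the right-hand side it is a ring atom. On both sides the group is on an atom whose bonds change, and it is next to O5, one end of a new bond.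

Either member's reaction energy is a difference between the separate, relaxed molecules of the two sides: right-hand side less left-hand side; lower means further towards the negative; at 1.0 kcal/mol or less apart, two reaction energies are too close to call; what is compared throughout is the electronic reaction energy at B3LYP-D3(BJ)/def2-SVP; the same structures, those optimised in the gas phase, are used in both media.

The trifluoromethyl member's reaction energy in the gas phase amounts to -32.6 kcal/mol, the methyl member's to -35.9 kcal/mol; the methyl member's reaction energy is the lower of the two, by 3.3 kcal/mol.

The reaction energies in a conductor-like polarizable continuum model of toluene are -31.3 kcal/mol (the trifluoromethyl member) and -34.7 kcal/mol (the methyl member); the two differ by 3.4 kcal/mol, with the methyl member the lower.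

The methyl member's reaction energy less the trifluoromethyl member's equals the energy of an exchange on paper, in which the methyl member's reaction runs forwards and the trifluoromethyl member's backwards.

The step from the gas phase to the conductor-like model of toluene changes the reaction energy of the trifluoromethyl member by +1.3 kcal/mol and that of the methyl member by +1.2 kcal/mol; the difference reads -3.3 kcal/mol in the gas phase and -3.4 kcal/mol in the conductor-like model of toluene and so changes by 0.1 kcal/mol.

For this class the count runs over 824 pairs, which draw on 468 reactions: a pair's difference changes by a median of 0.3 kcal/mol, against 0.9 kcal/mol for a reaction energy alone, both as sizes; in eight pairs out of ten the change is 0.6 kcal/mol or less; for the 551 pairs that can be ranked in the gas phase, the ranking in the conductor-like model of toluene is the same in 524, reversed in none and too close to call in 27; this pair is part of that count.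

Looking ahead to the next pair of this class, the difference in the gas phase is kept as the estimate in the conductor-like model of toluene, with 0.6 kcal/mol either way covering eight cases out of ten; in 524 of the 551 ranked pairs the lower member stays the same; the 0.3 kcal/mol of a difference compares with 0.9 kcal/mol for a reaction energy on its own: at least double; agreement between the two settings is counted; the accuracy of the continuum model is a separate matter.

For this pair the rule is off by 0.1 kcal/mol, a miss within the 0.6 kcal/mol that covers eight pairs in ten; the methyl member stays the lower member, in the gas phase and in the conductor-like model of toluene.

How often such an estimate holds was counted on some computed cases of the class; for further cases it may hold less often.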